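`O=[S@:5]1[O:4][CH2:9][CH:6]=[CH:2][C@H:1]1Cc1ccccc1>>O=[S:5]=[O:4].c1ccc(C/[CH:1]=[CH:2]/[CH:6]=[CH2:9])cc1`

`CC(=O)c1ccc([C@H:1]2[CH:2]=[CH:6][CH2:9][O:4][S@:5]2=O)cc1>>CC(=O)c1ccc(/[CH:1]=[CH:2]/[CH:6]=[CH2:9])cc1.O=[S:5]=[O:4]`

Taken from left to right as drawn, the one reaction is a retro-hetero-Diels-Alder loss of sulfur dioxide from a sultine to a diene and so is the other.

One group is swapped between the two starting rings, and it stands on C1: the benzyl member carries a benzyl group there, the 4-acetylphenyl member a 4-acetylphenyl group. Each left-hand side is a ring of six atoms, running C1, C2, C6, C9, O4, S5 and back to C1, with a double bond between C2 and C6 and a second oxygen, outside the ring, doubly bonded to S5. Each right-hand side holds two molecules: sulfur dioxide, which contains S5 and O4, and an open-chain diene built from C1, C2, C6 and C9. C1-S5 breaks. C9-O4 breaks. With these two bonds gone the ring is open. C1-C2 rises to a double bond, and so does C6-C9. O4-S5 rises to a double bond as well. C2-C6 drops to a single bond. The changed group sits on C1 on both sides, an atom whose bonds change, and on the right C1 is one end of the diene. In the benzyl member a methylene carbon is bonded to C1 and the phenyl ring sits on that methylene, one atom away from C1. In the 4-acetylphenyl member a benzene ring is bonded to C1 directly, and the acetyl group stands on the ring carbon opposite that bond.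

One definition serves both members: right-hand side less left-hand side, taken between the separate, relaxed molecules of the two sides; the same structures, those optimised in the gas phase, are used in both media; what is compared throughout is the electronic reaction energy at B3LYP-D3(BJ)/def2-SVP; reaction energies are ranked with their signs, the more negative being the lower, and not ranked at 1.0 kcal/mol or less apart. The benzyl member's reaction energy in the gas phase amounts to 16.4 kcal/mol, the 4-acetylphenyl member's to 11.4 kcal/mol; the 4-acetylphenyl member's reaction energy is the lower of the two, by 5.0 kcal/mol. For the reaction energy in a conductor-like polarizable continuum model of acetonitrile the calculation returns 16.5 kcal/mol for the benzyl member and 10.8 kcal/mol for the 4-acetylphenyl member; the 4-acetylphenyl member's reaction energy is the lower of the two, by 5.7 kcal/mol. The difference, the 4-acetylphenyl member's reaction energy less the benzyl member's, is itself a reaction energy: that of a formal exchange, the 4-acetylphenyl member's reaction run forwards and the benzyl member's run backwards. The step from the gas phase to the conductor-like model of acetonitrile changes the reaction energy of the benzyl member by +0.1 kcal/mol and that of the 4-acetylphenyl member by -0.6 kcal/mol; that takes the difference from -5.0 kcal/mol to -5.7 kcal/mol: a change of 0.7 kcal/mol. For 240 pairs from 221 reactions of the class, one reaction energy shifts by 0.6 kcal/mol and a pair's difference by 0.3 kcal/mol (median sizes); in eight pairs out of ten the difference changes by 0.7 kcal/mol at most; 132 pairs can be ranked in the gas phase, and in the conductor-like model of acetonitrile the ranking is unchanged in 120, reversed in none and lost, as too close, in 12; this pair was itself counted. Given a further pair from this class, estimate the difference in the conductor-like model of acetonitrile by the one in the gas phase; eight times out of ten the two lie within 0.7 kcal/mol; the lower member stays the lower in 120 of 132 pairs that can be ranked; for a single reaction energy the median shift is 0.6 kcal/mol, two times the difference's 0.3 kcal/mol or more; the 0.7 kcal/mol reflects how the differences scatter, not how accurate the continuum model is. Held against that rule, this pair's difference changes by 0.7 kcal/mol, within the rule's 0.7 kcal/mol; the 4-acetylphenyl member stays the lower member, in the gas phase and in the conductor-like model of acetonitrile.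

How often such an estimate holds was counted on some computed cases of the class; for further cases it may hold less often.

Oxidised sulfur needs a larger basis than def2-SVP. On the same geometries the more reliable ωB97M-V/def2-TZVP gives gas-phase reaction energies of +9.3 kcal/mol for the benzyl member and +6.2 kcal/mol for the 4-acetylphenyl member.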